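Notes to self on this one. Start from what is drawn. The reactant is `C/[C:2](N/[CH:3]=[CH:9]\N)=[CH:5]/[CH3:6]`, the product `C[C:2]1([CH:5]=[CH2:6])N[CH:3]1[CH2:9]N`. C2 carries a methyl group and the linking nitrogen, and it is double-bonded to C5. C5 is joined to C6, a methyl carbon that holds H6. On the other side of the nitrogen sits C3, double-bonded to C9, and C9 carries the terminal amino group. In the product C2, C3 and the nitrogen make a three-membered ring, C2 keeps its methyl group and now bears a vinyl group, and C9 has become a methylene carbon between the ring and the amino group.

The bookkeeping of bonds is quick. C9-H6 forms, C2-C3 forms, C6-H6 breaks. C6-C5 rises to a double bond. C2-C5 drops to a single bond, and C3-C9 drops to a single bond. The reacting atoms form a ring of six atoms at the transition state.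

What would one say from the structures alone? The forecaster reasoned that closing a three-membered ring costs a lot and that the nitrogen would give up its conjugation with both double bonds. It reasoned that H6 comes off an unactivated methyl carbon (a mistake, since C6 is allylic) and would be weakly bound to either carbon midway. The amino group on C9 was thought to be no help in taking up H6. The barrier was therefore expected to be a costly one. The forecaster judged the product to lie above the reactant, so the transition state should look like the product and come late. The forecaster pictured the hydrogen transfer going ahead of ring closure, so the path should run in two stages.

Conventions before any number: what follows is electronic energy at B3LYP-D3(BJ)/def2-SVP in the gas phase wherever nothing else is named, with each barrier counted from the minimum at the reactant end of the path. Also, bond orders are Wiberg bond orders in the IAO basis.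

How high is the climb? The calculation gives a 53.7 kcal/mol barrier in electronic energy above the minimum at the reactant end of the path at B3LYP-D3(BJ)/def2-SVP in the gas phase. Beside it, on the same geometries, stands a 54.2 kcal/mol barrier in electronic energy above the minimum at the reactant end of the path at ωB97M-V/def2-TZVP//B3LYP-D3(BJ)/def2-SVP in the gas phase. On the height: the blind forecast of 48.0 kcal/mol for the barrier in electronic energy above the minimum at the reactant end of the path at B3LYP-D3(BJ)/def2-SVP in the gas phase came out 5.7 kcal/mol too low.

Now walk the path. Where is the top? The calculation says that the transition state comes at 46% of the stretch of the path in which the bonds change. On the position: the blind forecast that the transition state would be late does not hold: judged by how far the bond changes have come, the transition state is central.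

Just past the top, the thing to look at is where H6 stands between C6 and C9, and what the gap between C2 and C3 is: at 52% of the stretch of the path in which the bonds change the electronic energy at B3LYP-D3(BJ)/def2-SVP in the gas phase is 52.7 kcal/mol above the minimum at the reactant end of the path, with C9-H6 at 1.23 Å (bond order 0.65), C2-C3 at 1.96 Å (0.47), C6-H6 at 1.61 Å (0.26).

For each of the three bonds I also want its midpoint on the path. For the two bonds to H6, C6-H6 reaches half of its change at 43% of the stretch of the path in which the bonds change, and C9-H6 reaches half of its change at 44% of that stretch. For the ring bond, C2-C3 reaches half of its change at 51% of that stretch. On the sequence: the blind forecast that C9-H6 would change before C2-C3 along the path has the numbers leaning its way: they put C9-H6 ahead, though not by enough on every measure for a firm call. On the shape of the path: the forecast that the path would run in two stages does not hold: along the path the bonds change in one stage.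

What remains to check is the product end, where the question is the state of the new ring bond once the former H6 sits on C9: at 95% of the stretch of the path in which the bonds change the electronic energy at B3LYP-D3(BJ)/def2-SVP in the gas phase is 34.3 kcal/mol above the minimum at the reactant end of the path, with C9-H6 at 1.11 Å (bond order 0.90), C2-C3 at 1.67 Å (0.81), C6-H6 at 2.07 Å (0.04).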